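`CC(C)/[CH:2]=[S+:5]/[O-:6].FC(F)(F)C(F)(F)[CH:9]=[CH2:3]`

Read from the structures, an isopropyl group sits on C2 and a pentafluoroethyl group sits on C9 in the reaction `CC(C)/[CH:2]=[S+:5]/[O-:6].FC(F)(F)C(F)(F)[CH:9]=[CH2:3]>>CC(C)[C@H:2]1[S:5][O:6][C@@H:9](C(F)(F)C(F)(F)F)[CH2:3]1`. As drawn, from left to right, this step is a 1,3-dipolar cycloaddition of a sulfine (a thiocarbonyl oxide) to an alkene.

The sulfine `CC(C)/[CH:2]=[S+:5]/[O-:6]` has a double bond between C2 and S5. C2 bears one hydrogen and the isopropyl group, and S5 bears O6 through a single bond, with a formal positive charge on S5 and a formal negative charge on O6. The isopropyl group and O6 are drawn on opposite sides of C2-S5. The alkene `[CH2:3]=[CH:9]C(F)(F)C(F)(F)F` has one substituent: C3 is a methylene end with two hydrogens, and C9 carries one hydrogen and the fluorinated chain. That chain is joined to C9 through a carbon with two fluorine atoms and ends in a trifluoromethyl group, which makes five fluorine atoms in all. Neither C3 nor C9 carries a fluorine atom itself.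

Two bonds form. C2-C3 joins the sulfine carbon to the methylene end of the alkene, and O6-C9 joins the sulfine oxygen to the substituted alkene carbon. C2-S5 drops to a single bond, and C3-C9 drops to a single bond. S5-O6 is drawn as a single bond on both sides of the arrow. At the saddle point the reacting atoms C2, C3, C9, O6 and S5 form a ring of five atoms, and the transition state is endo.

The product `CC(C)[C@@H:2]1[CH2:3][C@H:9](C(F)(F)C(F)(F)F)[O:6][S:5]1` is a saturated five-membered ring with sulfur and oxygen side by side and no formal charges. C2 now bears the isopropyl group, C9 bears the pentafluoroethyl group and O6, and C3 is a ring methylene between them. C2 and C9 are new stereocentres, each drawn with a defined configuration.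

Geometries from B3LYP-D3(BJ)/def2-SVP; on them electronic energies in the gas phase, barriers from the separated molecules. -9.4 kcal/mol: by so much this step's barrier moves from B3LYP/def2-SVP, 17.7 kcal/mol, to B3LYP-D3(BJ)/def2-SVP, 8.3 kcal/mol. Of its class 423 steps are computed alike: for them that move has a median of -10.3 kcal/mol, and eight of ten lie between -12.4 kcal/mol and -8.1 kcal/mol: this step lies inside that span. For a next step of this class computed alike: add the class's median to the barrier at B3LYP/def2-SVP and allow for 2.2 kcal/mol: so near the sum came to the barrier at B3LYP-D3(BJ)/def2-SVP in eight of ten or more of these steps. On this step itself 17.7 kcal/mol with the median added gives 7.4 kcal/mol, 0.9 kcal/mol from the 8.3 kcal/mol at B3LYP-D3(BJ)/def2-SVP: within that allowance. The def2-SVP basis is too small for the bonds of oxidised sulfur. B3LYP-D3(BJ)/def2-SVP puts this step's barrier too low: on the same geometries ωB97M-V/def2-TZVP gives 20.7 kcal/mol.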